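I start at the reactant end, with every bond as drawn. The molecule is `C=[C:3]=[N+:8]([C-:1]=C)[CH2:6]N`. N8 is the positive centre. It carries three groups. One is C3, joined to N8 by a double bond and to a terminal methylene by another. One is C1, the carbon with the negative formal charge, which also holds a terminal methylene. The third is C6, a methylene that bears an amino group.

Now the other end. The product is `C=[C:3]([N:8]=[C:1]=C)[CH2:6]N`. Here C6 sits on C3. N8 holds only C3 and C1, and the formal charges are gone. I write down the changes. C6-N8 breaks. C6-C3 forms. The aminomethyl group moves from nitrogen to the neighbouring carbon. C3-N8 drops to a single bond. N8-C1 rises to a double bond.

The three atoms C6, N8 and C3 make up the ring at the transition state. C1 stands outside it.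

What is open? Where on the path does the transition state lie? How high is it? Do C6-N8 and C6-C3 change together, or one after the other? How does C6 stand between its two partners on the way?

I need conventions before any number. On bonding, the bond orders are of Wiberg's kind, in the IAO basis and the charges are IAO charges. On energy, energies are given in electronic energy at B3LYP-D3(BJ)/def2-SVP in the gas phase, unless something else is named, and a barrier is counted from the minimum at the reactant end of the path.

I walk forward. I ask for the top of the path. In the calculation, the transition state comes at 37% of the stretch of the path in which the bonds change. The climb to it is a barrier in electronic energy above the minimum at the reactant end of the path at B3LYP-D3(BJ)/def2-SVP in the gas phase that comes to 20.8 kcal/mol. A second level, on the same geometry, yields a barrier in electronic energy above the minimum at the reactant end of the path at ωB97M-V/def2-TZVP//B3LYP-D3(BJ)/def2-SVP in the gas phase that comes to 26.7 kcal/mol.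

Next I go past the top and look at C6. I want both of its distances and both of its bond orders at one place. 51% into the stretch of the path in which the bonds change, the electronic energy at B3LYP-D3(BJ)/def2-SVP in the gas phase stands at 15.6 kcal/mol above the minimum at the reactant end of the path; C6-C3 is 2.60 Å long (bond order 0.31), C6-N8 is 2.54 Å long (0.04).

That leads to the question of sequence. As for the two bonds at C6, along the path C6-N8 changes before C6-C3.

What remains is the end of the stretch. I look at the same two distances again, and at the energy there. At the product end, 100% into the stretch of the path in which the bonds change, the electronic energy at B3LYP-D3(BJ)/def2-SVP in the gas phase stands at 42.8 kcal/mol below the minimum at the reactant end of the path; C6-C3 is 1.71 Å long (bond order 0.88), C6-N8 is 2.49 Å long (0.01).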